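I begin with the bonds. In `C[B@@H-:3](c1ccccc1F)[N+:4](C)=[CH2:9]>>C[B:3](c1ccccc1F)[N:4](C)[CH3:9]`, H3-C9 has to form and B3-H3 has to break. I read the left side. B3 carries a methyl group, H3, a fluorinated benzene ring and N4, and it bears the formal minus charge. N4 carries a methyl group, B3 and C9, and it bears the formal plus charge. C9 is a methylene end, double-bonded to N4. Now the right side. The former H3 is bonded to C9, and C9 is a methyl group. N4 carries two methyl groups and B3. B3 has three neighbours, and neither B3 nor N4 bears a formal charge. C9-N4 drops to a single bond. B3 and C9 are both bonded to N4, so H3 travels between two neighbours of one nitrogen atom.

As drawn, from left to right, this step is a hydride shift from boron to carbon in the Lewis adduct of a borane and an imine. The step starts from the Lewis adduct of the borane and the imine, and the B-N bond stays; the saddle point and the path are computed here for that adduct alone, in the gas phase.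

I work with one set of structures. The saddle point and the minima on both sides were optimised at B3LYP-D3(BJ)/def2-SVP. Every other level is a single point on those structures. How high is the saddle point? What does each single point give for it? And how far do the values lie apart?

The setting, unless another is named: electronic energy, B3LYP-D3(BJ)/def2-SVP, the gas phase, with a barrier measured from the reactant at its lowest located minimum. I start with the level of the structures themselves. The climb comes out as a 30.4 kcal/mol barrier in electronic energy above the reactant at its lowest located minimum at B3LYP-D3(BJ)/def2-SVP in the gas phase. Now I turn to the three single points, one at a time. The first one yields a 30.8 kcal/mol barrier in electronic energy above the reactant at its lowest located minimum at B3LYP/6-31G(d)//B3LYP-D3(BJ)/def2-SVP in the gas phase. I write that down and move on. The second one yields a 30.8 kcal/mol barrier in electronic energy above the reactant at its lowest located minimum at B3LYP-D3(BJ)/def2-TZVP//B3LYP-D3(BJ)/def2-SVP in the gas phase. One remains, and the calculation arrives at a 30.2 kcal/mol barrier in electronic energy above the reactant at its lowest located minimum at ωB97X-D/def2-TZVP//B3LYP-D3(BJ)/def2-SVP in the gas phase.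

Next comes the whole step, from the reactant to the product. What does it release at each level? I keep the same sequence. I begin with a reaction energy of -31.4 kcal/mol in electronic energy between the reactant and the product, each at its lowest located minimum at B3LYP-D3(BJ)/def2-SVP in the gas phase. The first single point brings a reaction energy of -31.5 kcal/mol in electronic energy between the reactant and the product, each at its lowest located minimum at B3LYP/6-31G(d)//B3LYP-D3(BJ)/def2-SVP in the gas phase. The second brings a reaction energy of -30.1 kcal/mol in electronic energy between the reactant and the product, each at its lowest located minimum at B3LYP-D3(BJ)/def2-TZVP//B3LYP-D3(BJ)/def2-SVP in the gas phase. The third brings a reaction energy of -31.7 kcal/mol in electronic energy between the reactant and the product, each at its lowest located minimum at ωB97X-D/def2-TZVP//B3LYP-D3(BJ)/def2-SVP in the gas phase.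

Back to the barrier. I now set each single point beside the level of the structures, in the same sequence as before. Going from B3LYP-D3(BJ)/def2-SVP to B3LYP/6-31G(d)//B3LYP-D3(BJ)/def2-SVP, in electronic energy in the gas phase, moves the barrier, counted from the reactant at its lowest located minimum, by 0.4 kcal/mol: the two values count as about the same. I take the second one. Going from B3LYP-D3(BJ)/def2-SVP to B3LYP-D3(BJ)/def2-TZVP//B3LYP-D3(BJ)/def2-SVP, in electronic energy in the gas phase, moves the barrier, counted from the reactant at its lowest located minimum, by 0.4 kcal/mol: the two values count as about the same. That leaves the third. Going from B3LYP-D3(BJ)/def2-SVP to ωB97X-D/def2-TZVP//B3LYP-D3(BJ)/def2-SVP, in electronic energy in the gas phase, moves the barrier, counted from the reactant at its lowest located minimum, by 0.2 kcal/mol: the two values count as about the same.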